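Question: for the ring closure `Br[C:3]#[N+:4][O-:7].CC(C)C(=O)[CH:1]=[CH2:6]>>CC(C)C(=O)[C@@H:1]1[C:3](Br)=[N:4][O:7][CH2:6]1`, what does "the barrier" come to once the kind of energy is named?

Answer. Begin with the groups on the reacting atoms. In `Br[C:3]#[N+:4][O-:7]` the carbon C3 bears a bromine atom and is drawn with a triple bond to N4, which carries a formal positive charge; O7, bonded to N4, carries the formal negative charge. In `CC(C)C(=O)[CH:1]=[CH2:6]` the carbon C1 sits next to a ketone carbonyl whose other side holds an isopropyl group, and C6 is an unsubstituted methylene end. In the product C3-C1 forms and O7-C6 forms, so a ring of five atoms closes. C3-N4 drops to a double bond. C1-C6 drops to a single bond. The bromine stays on C3, and the acyl group stays on C1. The reacting atoms form a ring of five atoms at the transition state, where the ketone carbonyl is s-cis to the reacting C1-C6 double bond.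

How high does this one saddle point lie, and how does the figure move with the kind of energy quoted? On the convention, what follows is electronic energy at ωB97M-V/def2-TZVP on geometries from B3LYP-D3(BJ)/def2-SVP in the gas phase wherever nothing else is named, with each barrier counted from the separated molecules. The calculation finds a barrier in electronic energy above the separated molecules at ωB97M-V/def2-TZVP//B3LYP-D3(BJ)/def2-SVP in the gas phase that comes to 8.3 kcal/mol.

Zero-point energy is the vibrational energy that a molecule keeps even in its ground vibrational state. With that term included, going from electronic energy to electronic energy with zero-point energy at B3LYP-D3(BJ)/def2-SVP in the gas phase moves the barrier, counted from the separated molecules, by 0.8 kcal/mol, which counts as about the same. The saddle point then stands at a barrier in electronic energy with zero-point energy above the separated molecules at ωB97M-V/def2-TZVP//B3LYP-D3(BJ)/def2-SVP in the gas phase that comes to 9.1 kcal/mol.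

Next comes the thermal step, where going from electronic energy to enthalpy at B3LYP-D3(BJ)/def2-SVP in the gas phase moves the barrier, counted from the separated molecules, by 0.0 kcal/mol, which counts as about the same.

What does free energy do to the figure? Here going from electronic energy to free energy (harmonic, 1 atm) at B3LYP-D3(BJ)/def2-SVP in the gas phase raises the barrier, counted from the separated molecules, by 13.1 kcal/mol. The computed result is a barrier in free energy (harmonic, 1 atm) above the separated molecules at ωB97M-V/def2-TZVP//B3LYP-D3(BJ)/def2-SVP in the gas phase that comes to 21.4 kcal/mol.

Does the standard state matter? For this saddle point the optimised structures yield a barrier in free energy (harmonic, 1 M) above the separated molecules at ωB97M-V/def2-TZVP//B3LYP-D3(BJ)/def2-SVP in the gas phase that comes to 19.5 kcal/mol.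

What remains is the treatment of the low modes. With it, the saddle point shows a barrier in free energy (low modes after Grimme, 1 M) above the separated molecules at ωB97M-V/def2-TZVP//B3LYP-D3(BJ)/def2-SVP in the gas phase that comes to 19.6 kcal/mol. Back at the gas standard state, the answer is a barrier in free energy (low modes after Grimme, 1 atm) above the separated molecules at ωB97M-V/def2-TZVP//B3LYP-D3(BJ)/def2-SVP in the gas phase that comes to 21.5 kcal/mol.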